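Notes to self on a carbon shift, forecast against calculation. What the forecaster could see: the two drawn structures, the list of bonds that change, the level and the medium. What it could not see: any number of the calculation.

The structures, read directly. The reactant is `[H]/N=[C:4](/[N:6]=[C:2](\C)O)[C:8](N)=O` and the product is `C[C:2](O)([N:6]=[C:4]=N)[C:8](N)=O`. In the reactant C8, the carbon of the amide group, is bonded to C4. C4 is bonded to N6, and N6 is doubly bonded to C2, which bears a methyl and a hydroxyl group. In the product C8 sits on C2, and C4 is doubly bonded to N6 and to its other nitrogen. So C8-C2 forms and C8-C4 breaks. The reacting atoms C8, C4, N6 and C2 make a ring of four atoms at the transition state.

Now the forecaster's reasoning. The forecaster pictured the amide carbon bridging both carbons at once in a tight four-atom ring. It reasoned that such a shift should be costly, and that the amide carbon would not migrate easily. The forecaster thought that the carbonyl group on the migrating carbon might help a little, and that the hydroxyl group could make the receiving carbon easier to approach. Even with that help it expected a high barrier. The forecaster judged the two sides to be close in energy and expected a symmetric bridge, so the transition state should be central. Both changing bonds should be long at the saddle point. The breaking bond was expected to be the shorter of the two, since the forecaster reasoned that it begins as a normal single bond while the new bond would have to reach a carbon becoming tetrahedral.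

Next, the calculated geometry. The saddle point shows 2.26 Å for C8-C2 and 2.08 Å for C8-C4 at the transition state. A note on definitions before going further: the bond orders are of Wiberg's kind, in the IAO basis and the charges are IAO charges, at B3LYP-D3(BJ)/def2-SVP on the data set's geometries. The migrating carbon keeps a bond order of 0.36 for C8-C4 at the transition state and has a bond order of 0.24 for C8-C2. On how far each has come: C8-C4 stands at 61% of its change in bond order, and C8-C2 stands at 27% of its change in bond order. For the pair as a whole, on average the two forming and breaking bonds stand at 44% of their change in bond order. The two bonds to N6 come with a bond order of 1.49 for C4-N6 and a bond order of 1.14 for C2-N6.

Then the energies, with the convention to keep in mind: the level is B3LYP-D3/TZVP in the gas phase and the energies are given in electronic energy, unless something else is named; a barrier is counted from the reactant as the data set optimised it on its own. The saddle point and the energies, at B3LYP-D3/TZVP, come from the RGD1 data set, which assigned the saddle point to this reaction with a trained classifier and reports no path followed from it at a DFT level; ours, on the data set's geometries, are the bond orders and charges, at B3LYP-D3(BJ)/def2-SVP. For the forward direction the calculation gives a 70.3 kcal/mol barrier in electronic energy at B3LYP-D3/TZVP in the gas phase (above the reactant as the data set optimised it on its own). Between the two sides it gives a reaction energy of 4.9 kcal/mol in electronic energy at B3LYP-D3/TZVP in the gas phase (between the molecules of the two sides, each as the data set optimised it on its own). For the way back it gives a reverse barrier of 65.4 kcal/mol in electronic energy at B3LYP-D3/TZVP in the gas phase (above the product as the data set optimised it on its own).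

Verdicts, item by item. On the new bond: the blind forecast of 2.05 Å for C8-C2 at the transition state came out 0.21 Å too short. On the breaking bond: the forecast of 1.95 Å for C8-C4 came out 0.13 Å too short, which counts as a hit. On the look of the transition state: the blind forecast that the transition state would be central holds: the saddle point is central. On the height of the climb: the blind forecast of 44.0 kcal/mol for the barrier in electronic energy at B3LYP-D3/TZVP in the gas phase (above the reactant as the data set optimised it on its own) came out 26.3 kcal/mol too low.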